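`CCS/[CH:3]=[CH:7]/[CH:2]=[CH2:9].FC[CH:5]=[O:1]>>CCS[C@@H:3]1[CH:7]=[CH:2][CH2:9][C@@H:5](CF)[O:1]1`

`[CH2:9]=[CH:2][CH:7]=[CH2:3].FC[CH:5]=[O:1]>>FC[C@@H:5]1[CH2:9][CH:2]=[CH:7][CH2:3][O:1]1`

Each of the two reactions drawn here, read from left to right, is a hetero-Diels-Alder reaction of a diene with a heterodienophile.

Both members share one heterodienophile, fluoroacetaldehyde, whose carbonyl carbon C5 is double-bonded to O1 and carries a fluoromethyl group. Both also share the conjugated four-carbon chain C9, C2, C7, C3 of the diene. In each member two bonds form: C9-C5 joins the methylene end of the diene to the carbonyl carbon, and C3-O1 joins the opposite end of the diene to the carbonyl oxygen. No bond breaks as drawn. C9-C2, C7-C3 and C5-O1 each drop to a single bond, and C2-C7 rises to a double bond. The one group that is changed sits on C3. In the hydrogen member the diene is butadiene, and C3 is a methylene end bearing hydrogen at that position. In the ethylthio member the ethylthio group stands there, bonded through sulfur directly to C3, an atom on which a new bond forms. Each product is a six-membered ring of O1, C5, C9, C2, C7 and C3, with a double bond between C2 and C7 and the fluoromethyl group on C5. In the hydrogen product C3 is a ring methylene bonded to O1; in the ethylthio product C3 bears both O1 and the ethylthio group.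

The energies in both media rest on the geometries optimised in the gas phase; two barriers that lie 1.0 kcal/mol or less apart count as too close to call; the barriers are given in electronic energy, all of them at B3LYP-D3(BJ)/def2-SVP; either member's barrier starts from the separated molecules. Each member's transition state is the exo one; the endo paths are not compared here. In the gas phase, the ethylthio member has a barrier of 11.0 kcal/mol and the hydrogen member one of 18.1 kcal/mol; between the two lies a gap of 7.1 kcal/mol, the ethylthio member being the lower. The ethylthio member comes to a barrier of 11.7 kcal/mol in a conductor-like polarizable continuum model of toluene, the hydrogen member to one of 18.7 kcal/mol: the two lie 7.0 kcal/mol apart, and the ethylthio member has the lower barrier. With the change of medium the ethylthio member's barrier moves by +0.7 kcal/mol and the hydrogen member's by +0.6 kcal/mol; taken as the hydrogen member's barrier less the ethylthio member's, the gap is +7.1 kcal/mol in the gas phase and +7.0 kcal/mol in the conductor-like model of toluene, a move of 0.1 kcal/mol. With 1,477 pairs of 1,342 reactions of this class counted, by size, the median move is 0.6 kcal/mol for a barrier and 0.3 kcal/mol for a gap, and eight gaps of ten move by 0.7 kcal/mol or less; of the 1,087 pairs with a called gap in the gas phase the order is the same in the conductor-like model of toluene for 1,044, the other way round for none and too close to call for 43; this pair is one of those counted. When a further pair of the class is taken up, the estimate of the gap in the conductor-like model of toluene is the gap in the gas phase, to within 0.7 kcal/mol in eight cases of ten; a single barrier is another matter: its median move, 0.6 kcal/mol, is at least twice the gap's, 0.3 kcal/mol; the 0.7 kcal/mol comes from the spread of the gaps' moves and says nothing of the error of the continuum model. With 0.1 kcal/mol, the move of this pair's gap lies within the allowance of 0.7 kcal/mol; the pair's order holds: the ethylthio member has the lower barrier in the gas phase and in the conductor-like model of toluene.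

How often such an estimate holds was counted on some computed cases of the class; for further cases it may hold less often.

With the geometries unchanged, a better level, ωB97M-V/def2-TZVP, gives gas-phase barriers of 18.2 kcal/mol for the ethylthio member and 24.0 kcal/mol for the hydrogen member.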